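What changes in this molecule, bond by bond?

Let us begin with the groups that the drawing places on the reacting atoms: `O=[C:8]([CH:6]=[N+:7]=[N-:3])[CH2:5]CBr>>[N:3]#[N:7].O=[C:8]=[CH:6][CH2:5]CBr`.

As drawn, from left to right, this step is a Wolff rearrangement.

The reactant is a single open chain, `O=[C:8]([CH:6]=[N+:7]=[N-:3])[CH2:5]CBr`. C8 is a carbonyl carbon: it has a double bond to oxygen, and its two carbon neighbours are C6 and C5. C6 is the diazo carbon. It carries one hydrogen, and its neighbours are C8 on one side and N7 on the other, with a double bond drawn to N7. N7 bears the formal positive charge. N3, at the end of the chain, bears the formal negative charge and is joined to N7 by a double bond. C5 is a methylene carbon, with two hydrogens. Its neighbour away from the carbonyl group is a second methylene carbon, and that carbon holds the bromine atom.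

Now read across the arrow. One molecule stands on the left and two stand on the right. C6-N7 breaks, and N7 and N3 are set free as a molecule of nitrogen, `[N:3]#[N:7]`. N7-N3 rises to a triple bond, and neither nitrogen atom carries a formal charge any more. In the same step C5-C8 breaks and C5-C6 forms: the methylene carbon with its bromine-bearing arm is bonded to C8 on the left of the arrow and to C6 on the right. The second methylene carbon and the bromine atom keep all their bonds.

C8-C6 rises to a double bond, and the new molecule is a ketene, `O=[C:8]=[CH:6][CH2:5]CBr`: C8 now bears two double bonds, one to oxygen and one to C6, and C6 bears its hydrogen and C5.

Both barriers count from the reactant at its lowest located minimum, at B3LYP-D3(BJ)/def2-SVP, with geometries and harmonic frequencies of that level, as an ideal gas at 298.15 K and 1 atm; in this class one molecule passes through the saddle point.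

A Gibbs free energy of activation adds to the electronic barrier the changes in zero-point energy, thermal enthalpy and, times minus the temperature, entropy.

In electronic energy 44.7 kcal/mol, in free energy 39.6 kcal/mol: this reaction's correction comes to -5.1 kcal/mol.

By itself the entropy term is -2.1 kcal/mol: on one molecule's way to the saddle point, translation and nearly all rotation stay as they were.

104 reactions of the class are counted: their median correction is -4.9 kcal/mol, and four of five run from -5.6 kcal/mol to -3.6 kcal/mol; here it lies inside that range.

For a further reaction of the class: its electronic barrier less 4.9 kcal/mol, margin 1.3 kcal/mol: enough in at least four of five counted reactions.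

What the median correction gives here, 39.8 kcal/mol, misses the computed 39.6 kcal/mol by 0.2 kcal/mol: inside the margin. With the geometries unchanged, a better level, ωB97M-V/def2-TZVP, gives this step an electronic barrier of 34.5 kcal/mol.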